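How do I think through this step, `CC(C)O/[C:3](=[CH:8]/[CH-:10][N+:6](C)=[CH2:7])[CH3:1]>>CC(C)O[C:3](/[CH:8]=[CH:10]\[N:6](C)[CH3:7])=[CH2:1]`, and where does it end?

H1-C7 forms and H1-C1 breaks. One hydrogen travels from C1 to C7.

As drawn, from left to right, this step is a [1,6] shift of hydrogen from a methyl group, cis to the dipole on the far carbon of the vinyl group, to the methylene end of a vinyl azomethine ylide, giving an N-methyl-1-aminodiene.

Now look at what sits on those two carbons. C1 is the carbon of a methyl group on C3, and C3 also carries the isopropoxy group and a double bond to C8. C7 is the methylene end of a double bond to N6, which bears the formal positive charge and a methyl group. N6 is joined to C10, which bears the formal negative charge, and C10 is joined to C8. A chain links C1 and C7 through C3, C8, C10 and N6.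

Read the product against that. C1-C3 rises to a double bond, C8-C10 rises to a double bond, C3-C8 drops to a single bond and N6-C7 drops to a single bond, and both formal charges are gone.

One convention for what comes next: by bond order is meant the Wiberg bond order in the IAO basis, by charge the IAO charge, at B3LYP-D3(BJ)/def2-SVP. Then the open questions. How long are the two bonds to H1 at the saddle point? Which of them has come further? Does H1 carry a different charge in transit? Where between reactant and product does the saddle point lie?

The optimised saddle point has a single imaginary frequency of 950i cm-1 and H1-C7 at 1.52 Å and H1-C1 at 1.29 Å at the transition state. For scale, the ends of the path have H1-C1 at 1.12 Å at the reactant end of the path and H1-C7 at 1.11 Å at the product end of the path.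

Now the progress of each bond. H1-C7 has made 35% of its change in bond order at the transition state, and H1-C1 has made 36% of its change in bond order. At the transition state, H1-C1 and H1-C7 are about equally far along. The two bonds to H1 show a bond order of 0.36 for H1-C7 at the transition state and a bond order of 0.57 for H1-C1.

And the chain between them? It shows a bond order of 1.38 for C8-C10 and a bond order of 1.40 for C3-C8.

As for H1 itself, the calculation has H1 with a charge of 0.14 e at the reactant end of the path and H1 with a charge of 0.14 e at the transition state.

On the position, the saddle point is early, and along the path the bonds change in one stage.

Now the height of the step. Energies are given in free energy (low modes after Grimme, 1 M) at M06-2X/def2-TZVP//B3LYP-D3(BJ)/def2-SVP in the gas phase and a barrier is counted from the minimum at the reactant end of the path, unless something else is named. For the climb, the calculation gives a barrier that comes to 6.1 kcal/mol above the minimum at the reactant end of the path, in free energy (low modes after Grimme, 1 M) at M06-2X/def2-TZVP//B3LYP-D3(BJ)/def2-SVP in the gas phase. The step ends with a -23.1 kcal/mol reaction energy between the minima at the two ends of the path, in free energy (low modes after Grimme, 1 M) at M06-2X/def2-TZVP//B3LYP-D3(BJ)/def2-SVP in the gas phase.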